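`C(C)n1c(c2c(c(C(=O)OCC)n1)[c:2]([CH3:6])[n:4]([n:7]2)-[c:8]1[c:3]([CH3:9])ccc[cH:1]1)=O`, case A, is where I start, at the ethyl ester. Its carbonyl carbon sits on a pyridazinone ring, which has adjacent ring nitrogens, one carrying an ethyl group, and a ring carbonyl next to that nitrogen. The pyridazinone shares an edge with a pyrazole. Step from the fused edge to C2, go on to N4, and the bond N4-C8 leads out to a benzene ring.

`O=C(N)[C@]1(c2c([c:12]([CH3:10])[n:11](-[c:13]3[c:19]([CH3:18])ccc[cH:17]3)[c:14]2[CH3:16])C(C)(C1)C)C`, case B, starts from a different end: a primary carboxamide on a stereocentre that also carries a methyl group. That carbon belongs to a carbocyclic ring of methylene, a carbon holding a pair of methyl groups, and the edge it shares with a pyrrole. Walk from the fused edge to C12, go on to N11, and N11-C13 leads out to a benzene ring.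

At the moving part the pair line up: in each, a ring nitrogen holds a methylphenyl group. What differs there is the ring on the nitrogen side, a pyrazole in case A and a pyrrole in case B. Each shows a biaryl-type turn through the plane. I take every value below from one source. Behind both geometries and energies stands the neural network potential OrbMol v2.

Case A first. Next to the axis of case A, N7 is bare, C2 bears a methyl group, C1 bears a hydrogen and C3 bears a methyl group. Going through the plane brings C2 of case A past C1 and N7 past C3. At the transition state the angle between the two ring planes of case A comes to 2°; it is about 70° before the turn and about 80° after the turn. Both edges pass at once, and each gets its own contact. On the edge where C2 of case A faces C1, the closest contact at the saddle point is H6···H1 at 1.96 Å. On the edge where N7 of case A faces C3, the closest contact at the saddle point is N7···H9 at 2.46 Å. N4-C8 of case A moves from 1.43 Å through 1.45 Å at the transition state to 1.43 Å. At the saddle point the angle N4-C8-C3 of case A comes to 122°; it is 119° before the turn and 119° after the turn. The potential imitates ωB97M-V/def2-TZVPD. Energies come next. Barriers count from the starting minimum, as gas-phase electronic energy. The walk over the top costs a climb of 11.4 kcal/mol to the saddle point for case A. A single starting conformer stands behind each barrier. End minus start of case A comes to 0.2 kcal/mol, and the two count as level.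

Now case B, read in the same order. Next to the axis of case B, C19 bears a methyl group, C17 bears a hydrogen, C12 bears a methyl group and C14 bears a methyl group. Going through the plane brings C12 of case B past C17 and C14 past C19. The twist of one ring against the other of case B is about 85° before the turn, 12° at the transition state and about 85° after the turn. On the edge where C12 of case B faces C17, the closest contact at the transition state is H10···H17 at 1.93 Å. Where C14 of case B passes C19, the nearest approach is H16···H18 at 1.99 Å. At the transition state N11-C13 of case B comes to 1.44 Å; it is 1.43 Å before the turn and 1.43 Å after the turn. The angle N11-C13-C17 of case B is 120° before the turn, 116° at the transition state and 120° after the turn. The energy profile here gives a 36.2 kcal/mol barrier for case B. The end of case B lies at 0.0 kcal/mol against the start, which counts as level. One saddle point was found per molecule, and more may exist. Put the pair side by side: how far apart are the climbs? The barrier of case B is 24.8 kcal/mol higher than that of case A. The drawings also carry separate fused partners, the ester bicycle on one side and the amide bicycle on the other. These are different molecules, so a gap in barrier need not come from the axis alone.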